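What is the barrier of the step `N#CC[C:7]#[N+:8][S-:1].c1csc([CH:3]=[O:5])c1>>N#CC[C:7]1=[N:8][S:1][O:5][C@@H:3]1c1cccs1`, and which numbers can be quoted for it?

The bonds to be made are C7-C3 and S1-O5, and no bond is drawn as breaking. C3-O5 drops to a single bond, while C7-N8 is drawn triple in the reactant and double in the product. In `N#CC[C:7]#[N+:8][S-:1]`, N8 carries the formal positive charge and S1 the formal negative charge. In `[O:5]=[CH:3]c1cccs1`, C3 is the aldehyde carbon on the thiophene ring and O5 is its oxygen. C7, N8, S1, O5 and C3 end up in one ring in `N#CCC1=NSO[C@@H]1c1cccs1`.

As drawn, from left to right, this step is a 1,3-dipolar cycloaddition of a nitrile sulfide to a carbonyl group.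

This way round is computed here as a rival to the other one; whether partners of these two kinds take it in an experiment is not said here.

Three questions are open. How high does the saddle point lie above the separated molecules? How far does that number move with the level of theory on the same geometries? How far does it move with a continuum medium?

For the answers, what follows is electronic energy at ωB97M-V/def2-TZVP on geometries from B3LYP-D3(BJ)/def2-SVP in the gas phase wherever nothing else is named, with each barrier counted from the separated molecules. The calculation arrives at a barrier of 15.8 kcal/mol in electronic energy above the separated molecules at ωB97M-V/def2-TZVP//B3LYP-D3(BJ)/def2-SVP in the gas phase. The same saddle point carries other numbers at other levels: the barrier in electronic energy above the separated molecules in the gas phase, always with the saddle point and the minima on both sides as optimised at B3LYP-D3(BJ)/def2-SVP, comes to 11.8 kcal/mol at B3LYP-D3(BJ)/def2-SVP, 17.3 kcal/mol at M06-2X/6-311+G(d,p), 17.5 kcal/mol at M06-2X/6-31G(d), 17.7 kcal/mol at ωB97X-D/6-311+G(d,p) and 15.8 kcal/mol at ωB97M-V/def2-TZVP. Read as shifts, going from B3LYP-D3(BJ)/def2-SVP to M06-2X/6-311+G(d,p)//B3LYP-D3(BJ)/def2-SVP, in electronic energy in the gas phase, raises the barrier, counted from the separated molecules, by 5.5 kcal/mol, and going from B3LYP-D3(BJ)/def2-SVP to M06-2X/6-31G(d)//B3LYP-D3(BJ)/def2-SVP, in electronic energy in the gas phase, raises the barrier, counted from the separated molecules, by 5.7 kcal/mol. Likewise, going from B3LYP-D3(BJ)/def2-SVP to ωB97X-D/6-311+G(d,p)//B3LYP-D3(BJ)/def2-SVP, in electronic energy in the gas phase, raises the barrier, counted from the separated molecules, by 5.9 kcal/mol.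

The last variation is the medium around the molecules. On that side, going from the gas phase to a conductor-like polarizable continuum model of acetonitrile at B3LYP-D3(BJ)/def2-SVP, in electronic energy, raises the barrier, counted from the separated molecules, by 4.2 kcal/mol, and going from the gas phase to the SMD (solvation model based on density) continuum model of acetonitrile at B3LYP-D3(BJ)/def2-SVP, in electronic energy, raises the barrier, counted from the separated molecules, by 5.3 kcal/mol. Likewise, going from the gas phase to a conductor-like polarizable continuum model of toluene at B3LYP-D3(BJ)/def2-SVP, in electronic energy, raises the barrier, counted from the separated molecules, by 2.1 kcal/mol, and going from the gas phase to the SMD (solvation model based on density) continuum model of toluene at B3LYP-D3(BJ)/def2-SVP, in electronic energy, raises the barrier, counted from the separated molecules, by 3.8 kcal/mol.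

It remains to see where the step leads. The path shows a -6.8 kcal/mol reaction energy in electronic energy between the minima at the two ends of the path at B3LYP-D3(BJ)/def2-SVP in the gas phase. The step has a -21.3 kcal/mol reaction energy in electronic energy between the minima at the two ends of the path at ωB97M-V/def2-TZVP//B3LYP-D3(BJ)/def2-SVP in the gas phase.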